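`COC(OC)[C:9]#[C:6][CH2:2][O:1][S:7]c1ccccc1`

Notes to self, reading the drawing: an acetal carbon with two methoxy groups sits on C9, two hydrogens sit on C2 next to the alkyne, and a phenyl ring sits on S7, in `COC(OC)[C:9]#[C:6][CH2:2][O:1][S:7]c1ccccc1>>COC(OC)[C:9](=[C:6]=[CH2:2])[S@@:7](c1ccccc1)=[O:1]`.

The step drawn here, read from left to right, is a [2,3]-sigmatropic rearrangement of a propargylic sulfenate to an allenyl sulfoxide.

The left molecule is an open chain, running from the acetal carbon through C9, C6, the methylene carbon C2, O1 and S7 to the phenyl ring. C9 and C6 share the triple bond. O1 has two single bonds, one to C2 and one to S7, and S7 has two neighbours, O1 and the phenyl ring.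

The right molecule is built on the allene unit C2, C6, C9. C2 is a methylene end, C6 has no substituent, just its two double bonds, and C9 carries the acetal carbon and S7. S7 has three neighbours here: C9, O1 and the phenyl ring. O1 is the terminal oxygen of the sulfoxide, and the drawing gives S7 a defined configuration.

One new bond appears: C9-S7 forms. One bond is gone: C2-O1 breaks. C6-C2 rises to a double bond, and so does O1-S7. C9-C6, triple on the left, is a double bond on the right. At the transition state the reacting atoms C9, C6, C2, O1 and S7 form a ring of five atoms.

The energies are electronic, in the gas phase; one set of geometries, optimised at B3LYP-D3(BJ)/def2-SVP, serves both levels; reaction energies are differences between the reactant and the product, each at its lowest located minimum.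

This step's reaction energy reads 0.0 kcal/mol at M06-2X/def2-TZVP and -3.4 kcal/mol at ωB97M-V/def2-TZVP; that is a shift of -3.4 kcal/mol.

Among the 138 steps counted for this class, the shift has a median of -2.6 kcal/mol, eight of ten from -3.4 kcal/mol to -1.9 kcal/mol; this step, one of those counted, lies at the lower end of that span.

For a further step of this class, take 2.6 kcal/mol off the value at M06-2X/def2-TZVP, and the result estimates that step's reaction energy at ωB97M-V/def2-TZVP; 0.8 kcal/mol is the margin, as far as that span reaches from the median; that margin is on the change of level alone.

This step by the rule: 0.0 kcal/mol less 2.6 kcal/mol comes to -2.6 kcal/mol, where ωB97M-V/def2-TZVP gives -3.4 kcal/mol; the difference, 0.8 kcal/mol, is inside the margin; without the median shift the two values lie 3.4 kcal/mol apart.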